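`COC(=O)[C:9](C)=[N+:3]=[N-:1].C1COC(C[C:8]#[CH:5])O1`

Two bonds have to form: C9-C5 and N1-C8. Here is the step as drawn: `COC(=O)[C:9](C)=[N+:3]=[N-:1].C1COC(C[C:8]#[CH:5])O1>>COC(=O)[C@@:9]1(C)[N:3]=[N:1][C:8](CC2OCCO2)=[CH:5]1`. As drawn, from left to right, this step is a 1,3-dipolar cycloaddition of a diazo compound to an alkyne.

I take the left partner. C9 carries the ester group and a methyl group, and it is double-bonded to N3. N3 is double-bonded to N1. N3 has a formal plus charge and N1 a formal minus charge.

I take the right partner. C8 and C5 share a triple bond. C5 bears a hydrogen. C8 bears a methylene group, and that methylene leads to a five-membered ring with two oxygens. None of the bonds of that ring changes as drawn.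

Now the product side. C9 is bonded to C5, and N1 to C8. I trace the new ring: C9, N3, N1, C8, C5, five atoms, back to C9. C9-N3 drops to a single bond. C5-C8 drops to a double bond. The bond between N3 and N1 is drawn double on both sides, and both formal charges are gone. C9 now holds four single bonds: to the ester carbon, the methyl carbon, N3 and C5. I commit to that count: two new bonds, none drawn as broken.

That settles the drawing. Now I fix the terms for the numbers. Unless something else is named, an energy here is an electronic energy at B3LYP-D3(BJ)/def2-SVP in the gas phase and a barrier is counted from the complex of the two partners. Bond orders are Wiberg bond orders in the IAO basis. The path runs in one stage.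

Where does the transition state lie? The transition state comes at 33% of the stretch of the path in which the bonds change.

What stands at that point, at C9-C5 and N1-C8? Once 33% of the stretch of the path in which the bonds change lies behind, the electronic energy at B3LYP-D3(BJ)/def2-SVP in the gas phase has come to 22.3 kcal/mol above the complex of the two partners; C9-C5 measures 2.20 Å (bond order 0.31), N1-C8 measures 2.26 Å (0.28).

How high is the barrier? The transition state carries a 22.3 kcal/mol barrier at B3LYP-D3(BJ)/def2-SVP in the gas phase, in electronic energy, above the complex of the two partners, and beside it stands a 24.3 kcal/mol barrier at ωB97M-V/def2-TZVP//B3LYP-D3(BJ)/def2-SVP in the gas phase, in electronic energy, above the complex of the two partners.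

How far have the bonds come there? Judged by how far the bond changes have come at the transition state, 29% on average (under 40% early, over 60% late), the transition state is early; the per cent of the stretch says where it lies on the way, which is another measure.

The reacting atoms form a ring of five atoms at the transition state. The carbonyl group on C9 is s-trans there: its oxygen lies on the side of its bond to C9 away from the double bond C9-N3.

Next I check C9-C5 and N1-C8 again. Once 73% of the stretch of the path in which the bonds change lies behind, the electronic energy at B3LYP-D3(BJ)/def2-SVP in the gas phase has come to 4.6 kcal/mol below the complex of the two partners; C9-C5 measures 1.74 Å (bond order 0.84), N1-C8 measures 1.86 Å (0.76). From the point at 73% of that stretch the energy has 33.5 kcal/mol yet to fall to the minimum at the product end of the path. The calculation gives a -38.1 kcal/mol reaction energy at B3LYP-D3(BJ)/def2-SVP in the gas phase, in electronic energy, between the minima at the two ends of the path.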